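`Clc1ccccc1/[CH:2]=[CH:4]/[CH2:3][SiH3:1]`

The bonds at stake are Si1-C2 and Si1-C3, in the reaction as drawn: `Clc1ccccc1/[CH:2]=[CH:4]/[CH2:3][SiH3:1]>>Clc1ccccc1[C@@H:2]([SiH3:1])[CH:4]=[CH2:3]`. Si1-C2 forms and Si1-C3 breaks. The reactant is `[SiH3]C/C=C/c1ccccc1Cl` and the product is `C=C[C@H]([SiH3])c1ccccc1Cl`. As drawn, from left to right, this step is a 1,3-silyl shift of an allylsilane.

As someone who builds molecules like these, I start by walking along the reactant atom by atom. Si1 carries three hydrogens and one carbon, C3. C3 is a methylene carbon, bonded to Si1 and to C4. C4 carries one hydrogen and is joined by a double bond to C2, drawn trans. C2 carries one hydrogen and the aromatic ring. That ring is a benzene ring with a single chlorine, placed on the ring carbon next to the one bonded to C2. The reacting part of the molecule is therefore a chain of three carbons, C3, C4 and C2, with the silyl group at one end and the chlorinated ring at the other.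

Now the product, read the same way. The silyl group has moved to the other end of the chain, and Si1 is bonded to C2. C3-C4 rises to a double bond and C4-C2 drops to a single bond, which leaves C3 as a terminal methylene carbon of a vinyl group. C2 now carries four different groups: the silyl group, one hydrogen, the chlorinated ring and the vinyl group. It is drawn as one mirror-image form. No hydrogen changes its place: Si1 keeps three, C3 keeps two, and C4 and C2 keep one each. The chlorine and the ring stay as they were, with the ring attached at C2 on both sides of the arrow. Among the four reacting atoms, then, C2 is the one bearing a group other than hydrogen, apart from the silicon and the carbons of the chain.

How far a bond has come means the share that it has made of its change in Wiberg bond order between the path's two ends; energies are electronic, at B3LYP-D3(BJ)/def2-SVP, in the gas phase, counted from the minimum at the reactant end of the path. 47.3 kcal/mol is the barrier, +5.1 kcal/mol the reaction energy. The saddle point in numbers: Si1-C2 2.35 Å (bond order 0.23) and Si1-C3 2.41 Å (bond order 0.22). At the saddle point the two forming and breaking bonds have come 51% of their way on the mean; its class, 45 steps computed alike, has a median of 52%, with eight of ten from 50% to 54%: this step lies at the lower edge of that span, within a point of its end. Up to a reaction energy of +4.2 kcal/mol, their median, these steps make up the less uphill half, with saddle points at a median of 51%; the other half at 53%: in this class the bonds have come less far at the saddle points of the less uphill steps; this step is of the more uphill half. Over 116 classes computed alike the classes' saddle points lie at a median of 27% in the most downhill third of the classes, by their median reaction energies (-107.7 kcal/mol to -31.9 kcal/mol), of 40% in the middle third and of 51% in the third at the uphill end (-6.0 kcal/mol to +37.8 kcal/mol); this step's class, at +4.2 kcal/mol, stands in the last third; for related steps textbooks know this direction, the more downhill the earlier the saddle point, as the Hammond postulate. Of every 100 steps of this step's class 0 have the bond in Si1-C2's place further along at the saddle point, 100 the one in Si1-C3's place, and in 0 the two are level or no call can be made; in this step Si1-C3 is the further along. In this step's class the bonds have come within 2 points of the class's median in eight of ten or more of the steps: so much to allow for on a next step of the class; less far the less uphill that next step is.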